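Which bonds have to be made and broken between the labelled atoms of `CC/[CH:4]=[CH:8]/[C+](OC)[CH:6]=[CH2:7]>>CC[C@H:4]1[CH2:7][CH+:6]C(OC)=[CH:8]1`? As drawn, from left to right, this step is a 4 pi electrocyclic ring closure of a pentadienyl cation.

One bond forms, C7-C4, and no bond breaks. C7-C6 drops to a single bond, and in the same step C8-C4 drops to a single bond.

What carries these bonds in the reactant `[CH2:7]=[CH:6][C+](/[CH:8]=[CH:4]/CC)OC`? Its backbone is an open chain of five carbons, in the order C4, C8, an unlabelled carbon, C6, C7. The unlabelled carbon stands in the middle of the chain. It bears the methoxy group through oxygen, carries the formal positive charge and has no hydrogen.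

What sits at the two ends of the chain? C7 is a methylene end with two hydrogens, joined by a double bond to C6, and C6 carries one hydrogen. C4 is the other end: it bears the ethyl group and one hydrogen, and it is joined by a double bond to C8, which carries one hydrogen. That double bond is drawn trans. The bond to be made therefore joins the two ends of the chain, the methylene carbon C7 and the ethyl-bearing carbon C4.

What is new in the product `CC[C@@H:4]1[CH:8]=C(OC)[CH+:6][CH2:7]1`? The bond C7-C4 closes a ring of five carbons. C4 is now a stereocentre, with the ethyl group and one hydrogen on it, and C7 is a ring methylene. The formal positive charge stands on C6, and a double bond is drawn between C8 and the carbon that bears the methoxy group.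

The geometries come from B3LYP-D3(BJ)/def2-SVP; the barriers, electronic energies in the gas phase, count from the reactant at its lowest located minimum. -0.1 kcal/mol: by so much this step's barrier moves from B3LYP-D3(BJ)/def2-SVP, 23.6 kcal/mol, to B3LYP-D3(BJ)/def2-TZVP, 23.5 kcal/mol. The 188 steps of its class computed alike show 0.0 kcal/mol in the median for that change, eight of ten between -0.8 kcal/mol and +0.4 kcal/mol: this step lies inside that span. A small median move, 0.0 kcal/mol: what counts on a next step of this class computed alike is the allowance, 0.8 kcal/mol around the barrier at B3LYP-D3(BJ)/def2-SVP with the median added: it held in eight of ten or more of these steps. For this step the sum is 23.6 kcal/mol and the barrier at B3LYP-D3(BJ)/def2-TZVP 23.5 kcal/mol: 0.1 kcal/mol apart, within the allowance; taken as it is, the barrier at B3LYP-D3(BJ)/def2-SVP misses that at B3LYP-D3(BJ)/def2-TZVP by 0.1 kcal/mol; this step is one of the 188 steps counted.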